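In `COC(=O)[C:9]1=[C:4](Br)[N:7](C)[C:2](=[O:1])[C:10]1=[O:8]>>COC(=O)[C:9](/[C:4](Br)=[N:7]/C)=[C:10]=[O:8].[C-:2]#[O+:1]` the bonds to be broken are N7-C2 and C2-C10, and no new bond has to be made between atoms that were apart. The step drawn here, read from left to right, is a loss of carbon monoxide from a pyrrole-2,3-dione to an imidoylketene.

Start with the left-hand side. `COC(=O)[C:9]1=[C:4](Br)[N:7](C)[C:2](=[O:1])[C:10]1=[O:8]` is a five-membered ring of C9, C4, N7, C2 and C10. C9 and C4 share the one carbon-carbon double bond of the ring. Outside the ring, C9 carries the methyl ester group, C4 carries bromine and N7 carries a methyl group. C2 and C10 are neighbouring carbonyl carbons, C2 with O1 and C10 with O8. Every one of the five ring atoms carries something besides its ring neighbours, and none carries hydrogen.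

C2 stands between N7 and C10, and both of its ring bonds are the ones that break. That takes C2 out of the ring with O1 still attached, and the pair leaves as `[C-:2]#[O+:1]`, in which C2-O1 rises to a triple bond. The ring is gone, and an open chain of N7, C4, C9 and C10 remains as `C/[N:7]=[C:4](\Br)[C:9](=[C:10]=[O:8])C(=O)OC`. In this chain N7-C4 rises to a double bond, C10-C9 rises to a double bond, and C9-C4 drops to a single bond. C10 now has two double bonds, one to C9 and one to O8, and this is the ketene end. N7 now has two neighbours, C4 and its methyl carbon. C4 keeps its bromine, and C9 keeps its ester group.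

The geometries come from B3LYP-D3(BJ)/def2-SVP; the barriers, electronic energies in the gas phase, count from the reactant at its lowest located minimum. This step's barrier reads 41.2 kcal/mol at B3LYP/def2-SVP and 41.0 kcal/mol at B3LYP-D3(BJ)/def2-SVP, a move by -0.2 kcal/mol. Of its class 84 steps are computed alike: for them that move has a median of -0.5 kcal/mol, and eight of ten lie between -1.0 kcal/mol and -0.1 kcal/mol: this step lies inside that span. A small median move, -0.5 kcal/mol: on a next step of this class computed alike allow for 0.5 kcal/mol around the barrier at B3LYP/def2-SVP with the median added: so near the sum came to the barrier at B3LYP-D3(BJ)/def2-SVP in eight of ten or more of these steps. For this step the sum is 40.7 kcal/mol and the barrier at B3LYP-D3(BJ)/def2-SVP 41.0 kcal/mol: 0.3 kcal/mol apart, within the allowance.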